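Begin at the reactant end of the path, with the drawing and nothing else: `[CH:3]#[N+:2][O-:7].C[C@@H](Br)[CH:1]=[O:8]>>C[C@@H](Br)[C@@H:1]1[O:7][N:2]=[CH:3][O:8]1`. As drawn, from left to right, this step is a 1,3-dipolar cycloaddition of a nitrile oxide to a carbonyl group. Take the left side atom by atom and trust only what is drawn. In `[CH:3]#[N+:2][O-:7]`, C3 carries one hydrogen and is joined to N2 by a triple bond; N2 bears the positive charge and O7, bonded to N2, the negative one. In `C[C@@H](Br)[CH:1]=[O:8]`, C1 carries one hydrogen, holds O8 by a double bond and is joined to a carbon that bears the bromine and the methyl group. The bromine and the methyl group stay on that carbon on both sides of the arrow.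

Now the right side. The structure `C[C@@H](Br)[C@@H:1]1[O:7][N:2]=[CH:3][O:8]1` holds a five-membered ring, and a walk round it passes C1, O7, N2, C3, O8 and returns to C1. That walk demands two new bonds: C3-O8 forms and O7-C1 forms. O8-C1 drops to a single bond. C3-N2, triple on the left, is drawn double on the right. N2-O7 is drawn single on both sides. C1 ends with O7, O8, its hydrogen and the side carbon on it, and C3 ends with N2, O8 and its hydrogen.

The drawing names these bonds and stops there: it holds no energy and no place on any path. A sceptic wants numbers from the calculation, with their terms stated. Here the level is B3LYP-D3(BJ)/def2-SVP in the gas phase, energies are told in electronic energy and a barrier is measured from the complex of the two partners, save where something else is named. By bond order is meant the Wiberg bond order in the IAO basis. Along the path the bonds change in one stage.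

Where along the stretch in which the bonds change does the transition state lie? The transition state comes at 39% of the stretch of the path in which the bonds change. Check that against the atoms: what do C3-O8 and O7-C1 measure at that point? 39% of the way along the stretch of the path in which the bonds change, the electronic energy at B3LYP-D3(BJ)/def2-SVP in the gas phase lies 18.1 kcal/mol above the complex of the two partners; C3-O8 measures 1.93 Å (bond order 0.34), O7-C1 measures 2.16 Å (0.29). How high is the barrier itself, at each of the two levels? The calculation gives an 18.1 kcal/mol barrier at B3LYP-D3(BJ)/def2-SVP in the gas phase, in electronic energy, above the complex of the two partners. Right beside it stands a 19.0 kcal/mol barrier at ωB97M-V/def2-TZVP//B3LYP-D3(BJ)/def2-SVP in the gas phase, in electronic energy, above the complex of the two partners. Is this transition state early or late? Early or late is judged here by the bond orders: on average the two forming bonds have come 31% of their way at the transition state (early under 40%, late over 60%), which makes it early; the place on the way, in per cent of the stretch, is a second measure.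

What do C3 and O8, and O7 and C1, show at a point beyond the saddle? 73% of the way along the stretch of the path in which the bonds change, the electronic energy at B3LYP-D3(BJ)/def2-SVP in the gas phase lies 0.8 kcal/mol below the complex of the two partners; C3-O8 measures 1.52 Å (bond order 0.86), O7-C1 measures 1.90 Å (0.63). Note that the point at 73% of that stretch is not the path's end: its energy stands 25.4 kcal/mol above the minimum at the product end of the path. The step carries a reaction energy of -26.2 kcal/mol at B3LYP-D3(BJ)/def2-SVP in the gas phase, in electronic energy, between the minima at the two ends of the path. On the same geometries the more reliable ωB97M-V/def2-TZVP gives this step a reaction energy of -34.7 kcal/mol.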